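What would you think on seeing these two molecules side by side? The forecaster thought of a ring of four reacting atoms, and it reasoned that such a ring should offer poor orbital overlap. From that alone it expected a costly step.

Let us put the structures down, so that you can read them yourself. The alkene is `C[CH:9]=[CH2:7]`, its partner is `[H]/N=[CH:5]/[O:3]C`, and the single product is `[H]/N=[CH:5]/[CH:9](C)[CH2:7][O:3]C`. Set the reactants beside the product. C5-C9 forms. O3-C7 forms. C5-O3 breaks. The alkene bond C9-C7 drops to a single bond. The carbon-nitrogen double bond at C5 is drawn the same on both sides. Four atoms, C5, O3, C7 and C9, make up the ring of the transition state.

How did the reasoning go on? The forecaster thought that the imine nitrogen should make C5 electrophilic, and it reasoned that this would lend the step some polar character. It expected the methyl group on C9 to help with partial positive character there. To the forecaster these groups would change the cost only a little, so the four-membered ring should decide the barrier.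

And where would the transition state sit? The forecaster reasoned that a carbon-carbon pi bond would be traded for a sigma bond, while one carbon-oxygen bond should merely replace another. It expected the product to lie below the reactants, and it concluded that the transition state should be central. For the lengths, the forecaster pictured the breaking carbon-oxygen bond as clearly stretched. It expected the forming carbon-oxygen bond to be somewhat longer than the breaking one, since it thought that the oxygen transfer would come after the carbon-carbon bond.

Now the calculation, and geometry comes before energy. The saddle point shows C5-C9 at 1.86 Å and O3-C7 at 1.88 Å and C5-O3 at 1.59 Å at the transition state. A word on terms: by bond order is meant the Wiberg bond order in the IAO basis, by charge the IAO charge, at B3LYP-D3(BJ)/def2-SVP on the data set's geometries. On these terms the calculation gives a bond order of 0.55 for C5-C9 at the transition state, a bond order of 0.43 for O3-C7 and a bond order of 0.69 for C5-O3. For the alkene bond it gives a bond order of 1.27 for C9-C7. How far has the ring come as a whole? Here the three forming and breaking bonds have made 46% of their change in bond order on average.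

Before you hear any energy, note the convention: unless something else is named, an energy here is an electronic energy at B3LYP-D3/TZVP in the gas phase, and a barrier is counted from the separate reactants, each as the data set optimised it on its own. The energies are the RGD1 data set's own, at B3LYP-D3/TZVP; the set assigned the saddle point to this reaction with a trained classifier and reports no path followed from it at a DFT level; bond orders and charges are ours, at B3LYP-D3(BJ)/def2-SVP on the data set's geometries. What does the climb cost? The calculation gives a barrier in electronic energy at B3LYP-D3/TZVP in the gas phase (above the separate reactants, each as the data set optimised it on its own) that comes to 63.5 kcal/mol. For the two sides it gives a reaction energy of -10.9 kcal/mol in electronic energy at B3LYP-D3/TZVP in the gas phase (between the molecules of the two sides, each as the data set optimised it on its own). The way back has a reverse barrier in electronic energy at B3LYP-D3/TZVP in the gas phase (above the product as the data set optimised it on its own) that comes to 74.4 kcal/mol.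

Now go through the items one at a time. On the barrier: the blind forecast of 50.0 kcal/mol for the barrier in electronic energy at B3LYP-D3/TZVP in the gas phase (above the separate reactants, each as the data set optimised it on its own) came out 13.5 kcal/mol too low. On the place of the transition state: the blind forecast that the transition state would be central holds: this is a central transition state. On the forming carbon-oxygen bond: the blind forecast of 2.05 Å for O3-C7 at the transition state came out 0.17 Å too long. On the breaking carbon-oxygen bond: the forecast of 1.95 Å for C5-O3 came out 0.36 Å too long.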